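On seeing `[OH:7]CC#Cc1cnc2ccccc2n1.n1(c[n+:6](cc1)[C:2](=O)C)C.CC([O-:5])=O>>c1cc2c(ncc(n2)C#CC[O:7][C:2](=O)C)cc1.C(C)([OH:5])=O.n1(c[n:6]cc1)C`, the forecaster thought the acyl carbon C2 should be very electrophilic because the attached ring is cationic. The forecaster was shown the drawings, the changing bonds, the method and what was asked, and no number.

In kind, the step is an acyl transfer from an acyl imidazolium ion to an alcohol, with a carboxylate taking the proton.

As drawn, the hydroxyl group of the substrate holds O7 and H7, the acetyl methylimidazolium holds C2 on ring nitrogen N6, and the acetate brings O5. O7-C2 and H7-O5 form, while C2-N6 and O7-H7 break.

The forecaster reasoned that in the gas phase the acetate would sit tightly against the cation. It argued that this strongly stabilised ion pair would set the reference for the barrier. The barrier should pay for partly giving up that attraction and for organising the three partners. The forecaster reasoned that the loss of charge should keep the climb in check. It thought the alcohol should be slightly more acidic than a simple one, which would help a little.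

Turning to the proton, the forecaster expected substantial transfer at the saddle point because the acetate should be a strong base in the gas phase. H7 would sit closer to O5 than to O7. The forecaster expected H7-O5 to be longer than a normal hydroxyl bond. The forecaster expected C2-N6 to be clearly stretched because the carbon would be turning tetrahedral and the leaving group would be excellent. That bond should stop short of being fully broken.

For the calculated side, gas-phase electronic energy is meant, measured from the reactant-side minimum; in that minimum the molecules form a single complex. The source of both geometries and energies is the neural network potential OrbMol v2. The potential stands in for ωB97M-V/def2-TZVPD. A small network taught on related steps at the potential's target DFT level corrected each electronic energy.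

The whole step carries a -27.9 kcal/mol reaction energy from the first minimum to the last, with the products together as one complex. Reaching the transition state takes a 4.2 kcal/mol barrier. The blind forecast of 12.0 kcal/mol for the barrier lay 7.8 kcal/mol too high. The barrier is counted from a single conformer and arrangement of the partners, and a lower one is not ruled out.

For the bonds, bond orders are Wiberg's, by GFN2-xTB. At the acyl carbon, the transition state has a bond order of 0.29 for O7-C2 in the transition state and O7-C2 at 2.02 Å in the transition state. The ester on the product side has an O7-C2 distance of 1.35 Å at the end of the path.

The hydroxyl bond of the reactant shows O7-H7 of length 1.01 Å in the path's first minimum. The saddle point shows a bond order of 0.36 for O7-H7 in the transition state and O7-H7 at 1.25 Å in the transition state.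

The proton's new partner comes next. The acid on the product side has H7-O5 of length 1.01 Å at the end of the path. The transition state shows a bond order of 0.47 for H7-O5 at the saddle and H7-O5 at 1.17 Å at the transition state. The guess of 1.15 Å for H7-O5 ended up 0.02 Å too short.

That leaves the bond to the ring. The acetyl methylimidazolium in the reactant has C2-N6 measuring 1.45 Å at the path's start. The transition state gives a bond order of 0.86 for C2-N6 at the saddle and C2-N6 at 1.50 Å in the transition state. The forecast of 1.72 Å for C2-N6 was 0.22 Å too long. Zero-point energy is not part of the electronic energies, while a hydrogen moves in this step. Not drawn is a hydrogen bond at the end, from the former H7 to N6. At the end of this path the imidazole has left the carbon; a shallow tetrahedral adduct on the way is not ruled out at the reference level.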